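How high is the barrier of this step, and what does "the barrier" mean when several numbers can be quoted for it?

Start with the drawing: `CO[C:5]1=[CH:6][CH:2]=[CH:4]C1.C1COC([CH:7]=[O:3])O1>>CO[C@:5]12C[C@H:4]([CH:2]=[CH:6]1)[O:3][C@@H:7]2C1OCCO1`. C5 carries the methoxy group and belongs to a five-membered carbon ring, where a double bond joins it to C6. C4, at the other end of the conjugated system, carries one hydrogen and is bonded to the ring methylene. The carbonyl carbon C7 carries a five-membered ring with two oxygens, and O3 is its carbonyl oxygen. Two bonds form, C5-C7 and C4-O3. C7-O3 drops to a single bond, C5-C6 and C2-C4 drop to single bonds, and C6-C2 rises to a double bond.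

The step drawn here, read from left to right, is a hetero-Diels-Alder reaction of a diene with a heterodienophile.

The forecaster reasoned that an aldehyde carbonyl should be a sluggish partner. It thought that C7 should prefer C4 to C5, so the drawn pairing would fight the polarization of the diene. A new quaternary centre at C5 was thought to add a further cost. The forecaster reasoned that losing pi bonds to form two sigma bonds should release energy. It reasoned that the strong carbonyl pi bond and the bicyclic product should keep that gain below an all-carbon case.

For the rest of this answer, unless the sentence names something else, read every energy as electronic energy at ωB97M-V/def2-TZVP on geometries from B3LYP-D3(BJ)/def2-SVP in the gas phase and every barrier as measured from the separated molecules. For the step as drawn, the calculation gives a barrier of 18.6 kcal/mol above the separated molecules, in electronic energy at ωB97M-V/def2-TZVP//B3LYP-D3(BJ)/def2-SVP in the gas phase. As to the height of the saddle point, the blind forecast of 25.0 kcal/mol for the barrier in electronic energy above the separated molecules at ωB97M-V/def2-TZVP//B3LYP-D3(BJ)/def2-SVP in the gas phase was 6.4 kcal/mol too high.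

From where is that barrier counted? Two partners can be counted from far apart, or from the complex that they form. Counted from that complex, the saddle point has a barrier of 23.6 kcal/mol above the complex of the two partners, in electronic energy at ωB97M-V/def2-TZVP//B3LYP-D3(BJ)/def2-SVP in the gas phase. The gap between the two zeros can also be read at the level of the geometries. Counted from the complex of the two partners the barrier in electronic energy at B3LYP-D3(BJ)/def2-SVP in the gas phase is 8.2 kcal/mol higher than counted from the separated molecules. The depth of the complex is no sharp number here: in a double-zeta basis close partners borrow each other's basis functions, and that lowers both the complex and the transition state by a few kcal/mol against the separated molecules.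

Now keep the geometries and change the level. With the saddle point and the minima on both sides kept as optimised at B3LYP-D3(BJ)/def2-SVP, the barrier in electronic energy above the separated molecules in the gas phase comes to 14.0 kcal/mol at B3LYP-D3(BJ)/def2-SVP, 11.0 kcal/mol at PBE0-D3(BJ)/def2-SVP, 21.7 kcal/mol at ωB97X-D/def2-TZVP and 18.6 kcal/mol at ωB97M-V/def2-TZVP. Take the shifts one at a time. Going from B3LYP-D3(BJ)/def2-SVP to PBE0-D3(BJ)/def2-SVP//B3LYP-D3(BJ)/def2-SVP, in electronic energy in the gas phase, lowers the barrier, counted from the separated molecules, by 3.0 kcal/mol. Going from B3LYP-D3(BJ)/def2-SVP to ωB97X-D/def2-TZVP//B3LYP-D3(BJ)/def2-SVP, in electronic energy in the gas phase, raises the barrier, counted from the separated molecules, by 7.7 kcal/mol.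

Last comes the medium, one solvent at a time. At B3LYP-D3(BJ)/def2-SVP, in electronic energy, a conductor-like polarizable continuum model of toluene in place of the gas phase moves the barrier, counted from the separated molecules, by 0.3 kcal/mol: the two values count as about the same. At B3LYP-D3(BJ)/def2-SVP, in electronic energy, the SMD (solvation model based on density) continuum model of toluene in place of the gas phase raises the barrier, counted from the separated molecules, by 1.7 kcal/mol. At B3LYP-D3(BJ)/def2-SVP, in electronic energy, a conductor-like polarizable continuum model of acetonitrile in place of the gas phase moves the barrier, counted from the separated molecules, by 0.4 kcal/mol: the two values count as about the same. At B3LYP-D3(BJ)/def2-SVP, in electronic energy, the SMD (solvation model based on density) continuum model of acetonitrile in place of the gas phase raises the barrier, counted from the separated molecules, by 1.6 kcal/mol.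

That leaves where the step leads. The step has a -12.0 kcal/mol reaction energy between the separate, relaxed molecules of the two sides, in electronic energy at ωB97M-V/def2-TZVP//B3LYP-D3(BJ)/def2-SVP in the gas phase. The blind forecast of -17.0 kcal/mol for the reaction energy in electronic energy between the separate, relaxed molecules of the two sides at ωB97M-V/def2-TZVP//B3LYP-D3(BJ)/def2-SVP in the gas phase was 5.0 kcal/mol too low. The path shows a -4.3 kcal/mol reaction energy between the minima at the two ends of the path, in electronic energy at ωB97M-V/def2-TZVP//B3LYP-D3(BJ)/def2-SVP in the gas phase. The path also shows a 0.8 kcal/mol reaction energy between the minima at the two ends of the path, in electronic energy at B3LYP-D3(BJ)/def2-SVP in the gas phase.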